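Read the two structures as drawn: `CC[c:7]1o[cH:9][cH:1][cH:5]1.Clc1ccccc1[CH:3]=[O:6]>>CC[C@@:7]12O[C@@H:9]([CH:1]=[CH:5]1)[C@@H:3](c1ccccc1Cl)[O:6]2`. The ethyl group sits on C7, next to the ring oxygen of the five-membered ring. C9, on the other side of that oxygen, carries hydrogen. In the partner, C3 is the carbonyl carbon; it bears O6 and a benzene ring with a chlorine ortho to C3.

Which bonds must change? Two bonds form, C9-C3 and C7-O6. C3-O6 drops to a single bond, as do C9-C1 and C5-C7, and C1-C5 rises to a double bond. At the transition state the reacting atoms form a ring of six atoms, and the shape is endo. The step drawn here, read from left to right, is a hetero-Diels-Alder reaction of a diene with a heterodienophile.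

How high is the barrier of this step, and does that height come as one number? A convention comes in here: unless something else is named, barriers are counted from the separated molecules and given in electronic energy, in the gas phase, at ωB97M-V/def2-TZVP//B3LYP-D3(BJ)/def2-SVP. On that count the saddle point stands at an 18.9 kcal/mol barrier in electronic energy above the separated molecules at ωB97M-V/def2-TZVP//B3LYP-D3(BJ)/def2-SVP in the gas phase.

What happens to this number when the kind of energy changes? The vibrations enter the count with a 20.2 kcal/mol barrier in electronic energy with zero-point energy above the separated molecules at ωB97M-V/def2-TZVP//B3LYP-D3(BJ)/def2-SVP in the gas phase. Next in line stands a 19.5 kcal/mol barrier in enthalpy above the separated molecules at ωB97M-V/def2-TZVP//B3LYP-D3(BJ)/def2-SVP in the gas phase.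

The quantity that enters the rate constant of a step is the gap between the transition state and the starting species at a given temperature, with the thermal motion of both counted in. The harmonic treatment of the vibrations gives a 33.9 kcal/mol barrier in free energy (harmonic, 1 atm) above the separated molecules at ωB97M-V/def2-TZVP//B3LYP-D3(BJ)/def2-SVP in the gas phase. Grimme's treatment of the low modes gives a 34.7 kcal/mol barrier in free energy (low modes after Grimme, 1 atm) above the separated molecules at ωB97M-V/def2-TZVP//B3LYP-D3(BJ)/def2-SVP in the gas phase.

What does the standard state do? With the molar standard state, the harmonic count comes to a 32.0 kcal/mol barrier in free energy (harmonic, 1 M) above the separated molecules at ωB97M-V/def2-TZVP//B3LYP-D3(BJ)/def2-SVP in the gas phase. The count with Grimme's low modes comes to a 32.8 kcal/mol barrier in free energy (low modes after Grimme, 1 M) above the separated molecules at ωB97M-V/def2-TZVP//B3LYP-D3(BJ)/def2-SVP in the gas phase.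

From where is the barrier counted? The two partners also form a complex, the minimum at the reactant end of the path, and this minimum is a second zero. Measured from it, the saddle point stands at a 25.4 kcal/mol barrier in electronic energy above the complex of the two partners at ωB97M-V/def2-TZVP//B3LYP-D3(BJ)/def2-SVP in the gas phase. The free-energy count from the same zero comes to a 30.5 kcal/mol barrier in free energy (harmonic, 1 M) above the complex of the two partners at ωB97M-V/def2-TZVP//B3LYP-D3(BJ)/def2-SVP in the gas phase.

How far apart do the two zeros lie? Counted from the complex of the two partners the barrier in electronic energy at B3LYP-D3(BJ)/def2-SVP in the gas phase is 9.0 kcal/mol higher than counted from the separated molecules. One caution: in a basis of this size each partner borrows the other's basis functions once the two are close, which lowers the complex and the transition state by a few kcal/mol against the separated molecules (basis-set superposition).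

Where does the step lead? The step shows a reaction energy of 13.3 kcal/mol in electronic energy between the minima at the two ends of the path at B3LYP-D3(BJ)/def2-SVP in the gas phase. The path has a reaction energy of 5.3 kcal/mol in electronic energy between the minima at the two ends of the path at ωB97M-V/def2-TZVP//B3LYP-D3(BJ)/def2-SVP in the gas phase.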